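Before any number, what was there to see? The forecaster had the structures, the bonds that change, the level and the medium; it had no number of the calculation. The step before it was `c1coc(/[CH:5]=[CH:3]/[CH:4]=[CH2:2])c1.FC(F)[CH:8]=[O:9]>>FC(F)[C@@H:8]1[CH2:2][CH:4]=[CH:3][C@H:5](c2ccco2)[O:9]1`. The step drawn here, read from left to right, is a hetero-Diels-Alder reaction of a diene with a heterodienophile. Partner A is `[CH2:2]=[CH:4]/[CH:3]=[CH:5]/c1ccco1`, which bears C2, C3, C4 and C5, and partner B is `[O:9]=[CH:8]C(F)F`, which bears C8 and O9. Partner A carries a furan ring on C5, and partner B carries a difluoromethyl group on C8. In the product a ring of six atoms has closed, with C2-C8 and C5-O9 as its new bonds.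

What could be inferred from this much? The forecaster reasoned that the furan ring would raise the occupied frontier orbital of the diene and put its largest coefficient on C2. It reasoned that the two fluorine atoms would lower the empty orbital of the aldehyde and make C8 the most electrophilic site. The forecaster expected the strongest overlap between C2 and C8. It concluded that C2-C8 should form well ahead of C5-O9. The forecaster pictured positive charge building at C5 and negative charge sitting on O9. It guessed one length for each forming bond, and it expected the carbon-oxygen distance to stay the greater. The forecaster judged that overall bond formation should still be slight at the saddle point, which should therefore be early. For the barrier, the forecaster reasoned that the furan-bearing diene and the fluorinated aldehyde would be a good polar match. It expected that match to settle its figure above the separated partners.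

Is there a saddle point that links the two sides? The optimised structure carries a single imaginary frequency of 445i cm-1. The path runs in one stage.

How long is the carbon-carbon contact there? The calculation has C2-C8 at 1.90 Å at the transition state; the forecast of 2.08 Å for C2-C8 turned out 0.18 Å too long. The carbon-oxygen contact comes next, with C5-O9 at 2.30 Å. The forecast of 2.48 Å for C5-O9 turned out 0.18 Å too long. Where do the two bonds end? The product end of the path holds C2-C8 at 1.53 Å at the product end of the path and C5-O9 at 1.43 Å.

Lengths alone leave a question open. The bond orders are of Wiberg's kind, in the IAO basis and the charges are IAO charges, at B3LYP-D3(BJ)/def2-SVP. How far have the two bonds come at the saddle point? The computed values are a bond order of 0.53 for C2-C8 at the transition state and a bond order of 0.21 for C5-O9. C2-C8 has covered 54% of the way to its product bond order, and C5-O9 has covered 23% of the way to its product bond order. On average the two forming bonds stand at 38% of their change in bond order. The blind forecast that the transition state would be early holds: the saddle point is early.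

How much charge has crossed between the partners by then? Partner A has given up 0.31 e of charge at the transition state, and partner B has taken up 0.31 e of charge at the transition state.

Energy remains to be asked about. The level is PBE0-D3(BJ)/def2-TZVP//B3LYP-D3(BJ)/def2-SVP in the gas phase, the energies are given in electronic energy and a barrier is counted from the separated molecules, unless something else is named. What does it cost to bring the partners into this shape? The electronic distortion energy of partner A at B3LYP-D3(BJ)/def2-SVP in the gas phase, 21.3 kcal/mol, is larger than that of partner B, 16.6 kcal/mol. Against that cost stands an electronic interaction energy of -26.8 kcal/mol between the two distorted partners at the transition state at B3LYP-D3(BJ)/def2-SVP in the gas phase. Across the whole step the calculation reaches a -28.5 kcal/mol reaction energy at PBE0-D3(BJ)/def2-TZVP//B3LYP-D3(BJ)/def2-SVP in the gas phase, in electronic energy, between the separate, relaxed molecules of the two sides.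

And how high is the saddle point itself? With the saddle point and the minima on both sides kept as optimised at B3LYP-D3(BJ)/def2-SVP, the barrier in electronic energy above the separated molecules in the gas phase comes to 11.2 kcal/mol at B3LYP-D3(BJ)/def2-SVP, 17.3 kcal/mol at B3LYP/6-31G(d), 13.8 kcal/mol at M06-2X/6-31G(d), 16.9 kcal/mol at ωB97M-V/def2-TZVP and 11.7 kcal/mol at PBE0-D3(BJ)/def2-TZVP. The blind forecast of 16.0 kcal/mol for the barrier in electronic energy above the separated molecules at PBE0-D3(BJ)/def2-TZVP//B3LYP-D3(BJ)/def2-SVP in the gas phase turned out 4.3 kcal/mol too high.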